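The reactant `O[CH:4]([OH:9])[NH:6][CH2:5][CH:7](O)O` is a secondary amine whose nitrogen N6 is bonded to two carbons. One of them, C4, bears two hydroxyl groups and a hydrogen; O9, with H9 on it, belongs to one of these hydroxyl groups. The other, C5, is a methylene carbon, and it is bonded to C7, which again bears two hydroxyl groups. The products are formic acid `O=CO`, methanediol `OCO` and methanimine `C=N`.

Setting the two sides next to each other shows what must change. O9-H9 breaks and C7-H9 forms, so the hydrogen of one hydroxyl group is found on the diol carbon in the product. C4-N6 breaks and C7-C5 breaks, which cuts the chain into three molecules. C4-O9 rises to a double bond, and C5-N6 rises to a double bond. The six reacting atoms O9, H9, C7, C5, N6 and C4 form a ring at the transition state.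

What would one expect from the structures alone? The forecaster pictured all six changes as taking place in one cyclic event. The forecaster reasoned that the second hydroxyl group on C4 should support the developing carbonyl group, and that the lone pair on N6 should push from within. The forecaster thought that the two hydroxyl groups on C7 would make this carbon a poor host for negative charge, and that this should keep the barrier up. The forecaster judged that the heteroatoms should bring the cost below that of an all-carbon fragmentation of the same type. For the hydrogen transfer, the forecaster argued that a stiff bond from oxygen to hydrogen should give up bond order upon a small stretch, whereas the new bond from carbon to hydrogen would build it up slowly at long distance. The breaking bond to H9 was therefore expected to be stretched and the forming one still long, with the breaking one expected to be the further along of the two.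

The geometry of the saddle point comes next. The calculation gives lengths of 1.37 Å for C7-H9 and 1.26 Å for O9-H9 and 1.55 Å for C4-N6 and 2.28 Å for C7-C5 at the transition state. For the forming bond to hydrogen, the forecast of 1.45 Å for C7-H9 came out 0.08 Å too long, which counts as a hit. For the breaking one, the forecast of 1.20 Å for O9-H9 came out 0.06 Å too short, which counts as a hit.

How far has each bond come? In what follows, the charges are IAO charges and the bond orders are of Wiberg's kind, in the IAO basis, at B3LYP-D3(BJ)/def2-SVP on the data set's geometries. For the hydrogen transfer the calculation gives that O9-H9 has made 52% of its change in bond order at the transition state, and C7-H9 has made 45% of its change in bond order. The blind forecast that O9-H9 would be further along than C7-H9 at the transition state has the numbers leaning in its favour: they put O9-H9 ahead, though not by enough on every measure for a firm call. The two skeletal bonds are another matter: C7-C5 has made 71% of its change in bond order at the transition state, while C4-N6 has made 22% of its change in bond order. In bond orders, the bond order of C7-C5 at the transition state, 0.28, is smaller than that of C4-N6, 0.80. Accordingly, at the transition state, C7-C5 is further along than C4-N6, and C7-C5 is further along than C7-H9 at the transition state. The bond between C5 and N6 can be asked about as well, and the calculation gives a bond order of 1.52 for C5-N6 at the transition state. Does C7 carry negative charge at this point? The calculation gives 0.06 e on C7 and -0.05 e on C5. Over the whole set, the four forming and breaking bonds have made 47% of their change in bond order on average, and the saddle point is central.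

Only now the energies. For these, the level is B3LYP-D3/TZVP in the gas phase and the energies are given in electronic energy, unless something else is named; a barrier is counted from the reactant as the data set optimised it on its own. The energies are the RGD1 data set's own, at B3LYP-D3/TZVP; the set assigned the saddle point to this reaction with a trained classifier and reports no path followed from it at a DFT level; bond orders and charges are ours, at B3LYP-D3(BJ)/def2-SVP on the data set's geometries. The calculation gives a barrier of 72.5 kcal/mol in electronic energy at B3LYP-D3/TZVP in the gas phase (above the reactant as the data set optimised it on its own). On the height of the barrier, the blind forecast of 42.0 kcal/mol for the barrier in electronic energy at B3LYP-D3/TZVP in the gas phase (above the reactant as the data set optimised it on its own) came out 30.5 kcal/mol too low. Between the two sides the calculation gives a reaction energy of 31.1 kcal/mol in electronic energy at B3LYP-D3/TZVP in the gas phase (between the molecules of the two sides, each as the data set optimised it on its own). For the way back, from three molecules to one, it gives a 41.4 kcal/mol reverse barrier in electronic energy at B3LYP-D3/TZVP in the gas phase (above the separate products, each as the data set optimised it on its own).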